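`C[CH-:6][NH+:2]=[CH2:9].C[CH2:10]O>>C[CH:6]([NH:2][CH3:9])[CH:10](C)O` is what I call the first reaction, and `O[C:11](O)=[O:7].C[C:5](N)=[CH2:1]>>C[C@:5]1(N)[O:7][C:11](O)(O)[CH2:1]1` is the second reaction. When ethanol hands a hydrogen across to its charged nitrogen partner and bonds to it through carbon, and when carbonic acid adds across an amino alkene, which of the two reactions has the higher electronic barrier, and how far apart do the two barriers stand once they are free energies?

I take the first reaction and read its left side. One partner is `C[CH-:6][NH+:2]=[CH2:9]`. I see four heavy atoms in a row: a methyl group, C6, N2 and C9. C6 bears the formal negative charge and one hydrogen. N2 bears the formal positive charge and one hydrogen. C9 is a methylene end, tied to N2 by a double bond. The two charges sit on neighbouring atoms, and the molecule as a whole is neutral. The other partner is ethanol, `C[CH2:10]O`. C10 is its carbon with the hydroxyl group. C10 also holds the methyl group and two hydrogens, and one of those two is named H10.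

Now the right side, `C[CH:6]([NH:2][CH3:9])[CH:10](C)O`. I walk along it atom by atom. C6 still holds its methyl group, its hydrogen and N2, and its new neighbour is C10. N2 is now an uncharged amine nitrogen with one hydrogen, joined to C6 and C9. C9 has three hydrogens, so the methylene end has turned into a methyl group, and the third hydrogen is the former H10. C10 holds its methyl group, its hydroxyl group, one hydrogen and C6.

Now I list the changes. C10-C6 forms. This is the new carbon-carbon bond between the two partners. C9-H10 forms. C10-H10 breaks. C9-N2 drops to a single bond. That makes two bonds formed and one broken. C6-N2 is drawn single on both sides of the arrow, and I leave it there. H10 travels from one carbon to another, from C10 to C9. The two formal charges are gone on the right. At the end there is one neutral open chain that holds an amine nitrogen and an alcohol carbon. At the transition state the reacting atoms form a ring of five atoms: C6, N2, C9, H10 and C10. The right side of the drawing has no ring at all.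

Then the second reaction. One partner is carbonic acid, `O[C:11](O)=[O:7]`. C11 is its central carbon, with two hydroxyl groups and a double bond to O7. The other partner is `C[C:5](N)=[CH2:1]`, an alkene with an amino group. C5 holds that amino group and a methyl group. C1 is the methylene end, tied to C5 by a double bond. Neither partner has a formal charge.

The right side is `C[C@:5]1(N)[O:7][C:11](O)(O)[CH2:1]1`, one molecule with a four-membered ring. I walk round that ring: C5, O7, C11, C1, and back to C5. C5 keeps its amino and methyl groups. C11 keeps its two hydroxyl groups. C1 is now a ring methylene with its two hydrogens. The drawing also gives C5 a defined configuration.

I list the changes here too. C1-C11 forms, a new carbon-carbon bond. C5-O7 forms, a new carbon-oxygen bond. C5-C1 drops to a single bond. C11-O7 drops to a single bond. Two bonds form and none breaks. Each double bond of the left side has become a ring bond. Every hydrogen stays on the atom that held it. The reacting atoms form a ring of four atoms at the transition state.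

Next I lay the two drawings side by side. Each puts two molecules in and gets one out. Each makes one new carbon-carbon bond. The first reaction starts from seven heavy atoms and the second from eight. The first reaction has one nitrogen and one oxygen, and the second has one nitrogen and three oxygens. The first reaction carries two formal charges on its left side, and the second carries none. The first reaction ends in an open chain, and the second ends in a ring. Now I count bonds to hydrogen on the left sides. The charged partner has seven and ethanol six. Carbonic acid has two and the amino alkene seven. The right sides hold thirteen and nine, the same counts.

With both drawings read, I note that one or more of the bonds that form or break in the first reaction end at a hydrogen atom, in the second reaction none does; both start from two molecules and end as one; the two are paired because their electronic barriers lie within 5.0 kcal/mol, their heavy atoms within three, they share no molecule and are not of one class.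

Everything past the drawings comes from the calculation. The level is ωB97M-V/def2-TZVP on geometries from B3LYP-D3(BJ)/def2-SVP in the gas phase throughout; each barrier is counted from the separated molecules. A frequency calculation at B3LYP-D3(BJ)/def2-SVP gives the zero-point and thermal terms; the temperature is 298.15 K. The first reaction's barrier in kcal/mol: electronic energy 33.4; with zero-point energy 32.2; enthalpy 31.6; free energy (harmonic, 1 atm) 44.0; free energy (low modes after Grimme, 1 M) 42.3. The barrier of the second reaction, kind by kind, in kcal/mol: 30.4 (electronic energy), 31.0 (with zero-point energy), 30.3 (enthalpy), 43.4 (free energy, harmonic, 1 atm), 41.6 (free energy, low modes after Grimme, 1 M).

Back to the left side of each drawing. Two molecules stand there in the first reaction, ethanol and its charged partner, and two in the second, carbonic acid and the amino alkene. Each right side holds one. Moving the standard state from 1 atm to 1 M lowers both free-energy barriers by 1.9 kcal/mol at 298.15 K (RT ln 24.46): in each reaction two molecules become one saddle point. What is left of the last step once the standard state is set aside, about +0.2 in the first reaction and about 0.0 kcal/mol in the second, is the low modes' treatment after Grimme.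

In electronic energy the first reaction's barrier is the higher by 3.0 kcal/mol; in free energy (low modes after Grimme, 1 M) the two lie within 1.0 kcal/mol of each other: the gap has closed to within that mark. Zero-point energy gives -1.8, the step to enthalpy +0.1, the step to free energy -0.7 and the last step +0.1 kcal/mol to the first reaction's barrier less the second's: in sum -2.3 kcal/mol, from +3.0 kcal/mol in electronic energy to +0.7 kcal/mol in free energy (low modes after Grimme, 1 M); a plus raises the first reaction's barrier against the second's. The largest of the four parts is that of zero-point energy; that step leads in 57 of every 100 pairs of this kind (a hydrogen at the changing bonds in one reaction alone; both from two molecules to one) drawn as this one is, computed alike, in which one step leads at all. With zero-point energy the first reaction's barrier changes by -1.2 and the second reaction's by +0.6 kcal/mol: the lower step, by 1.8 kcal/mol, is the first reaction's.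

C10-H10 sits in ethanol, at the carbon that carries the hydroxyl group and the methyl group. Above 2,500 cm-1 the first reaction has thirteen modes in the two separate molecules and twelve at the saddle point, the second nine and nine; in both the first count equals the number of bonds to hydrogen atoms; C10-H10, the one bond to hydrogen that breaks in the first reaction, stands beside one such mode that is missing at its saddle point; the second reaction has no bond to hydrogen that breaks and keeps every such mode.

On each drawing I sort the motions of the atoms into two heaps: the stretches of the bonds to hydrogen, and everything else. The modes above 2,500 cm-1 move the first reaction's barrier by -4.9 and the second's by -0.2 kcal/mol: the first reaction's part is the lower by 4.7 kcal/mol; all other modes together move the first's by +3.7 and the second's by +0.8 kcal/mol.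

My pair has one reaction that moves a hydrogen from carbon to carbon and one whose changing bonds join heavy atoms alone. The zero-point step is the lower where a hydrogen is among the atoms whose bonds form or break, as in 67 of 100 pairs of this kind; here every pair of the kind is counted, whichever step leads, and only the two zero-point steps are compared. The modes above 2,500 cm-1 are the stretches of the bonds to hydrogen; in the first reaction the hydrogen whose bond breaks has no such stretch at the saddle point, and that stretch's zero-point energy comes off the barrier; of the 4.7 kcal/mol that the modes above 2,500 cm-1 put between the two zero-point steps, all other modes together take back 2.9 kcal/mol.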